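`CCO[C:5]1=[CH:7][N:2](C)[C:9](=[O:8])[C:6]1=O`

An ethoxy group on C5, a methyl group on N2 and one hydrogen on C7 sit at or next to the reacting atoms in this step: `CCO[C:5]1=[CH:7][N:2](C)[C:9](=[O:8])[C:6]1=O>>CCO[C:5](/[CH:7]=[N:2]/C)=[C:6]=O.[C-:9]#[O+:8]`.

As drawn, from left to right, this step is a loss of carbon monoxide from a pyrrole-2,3-dione to an imidoylketene.

The reactant is a five-membered ring of C5, C7, N2, C9 and C6, with a double bond drawn between C5 and C7. C6 and C9 are neighbouring carbonyl carbons: C6 bears a ketone oxygen, while C9 bears O8 and is bonded to N2 as an amide carbonyl. Two bonds break, N2-C9 and C9-C6, and both belong to C9. That frees C9 with O8 as carbon monoxide, drawn with a triple bond, a negative formal charge on C9 and a positive one on O8. The ring opens to a chain. N2-C7 rises to a double bond, the imine of the product. C5-C7 drops to a single bond. C6-C5 rises to a double bond, and with its oxygen C6 becomes the carbonyl carbon of a ketene.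

One level serves throughout, B3LYP-D3(BJ)/def2-SVP, and the energies are electronic; no structure was relaxed in a solvent model: each such model acts on the gas-phase geometries as they are; the zero of every barrier is the reactant at its lowest located minimum. This step has a barrier of 48.2 kcal/mol in the gas phase and one of 52.5 kcal/mol in a conductor-like polarizable continuum model of acetonitrile, and the shift is +4.3 kcal/mol. With 245 steps of this class counted, the median of the shifts is +5.1 kcal/mol, and +4.0 kcal/mol to +6.0 kcal/mol is the span of eight in ten; this step, itself counted, lies within that span. With a further step of the class in view, the estimate of the barrier in the conductor-like model of acetonitrile is the value in the gas phase plus 5.1 kcal/mol, in most cases within 1.1 kcal/mol, the farthest that the span runs from its median; such a margin leaves the continuum model's own error aside. This step's barrier by the rule is 48.2 kcal/mol plus 5.1 kcal/mol, which is 53.3 kcal/mol, and the calculation in the conductor-like model of acetonitrile has 52.5 kcal/mol; the gap, 0.8 kcal/mol, lies inside the margin; the barrier in the gas phase, left as it is, lies 4.3 kcal/mol from the value computed in the conductor-like model of acetonitrile.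

How often such an estimate holds was counted on some computed cases of the class; for further cases it may hold less often.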